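`FC(F)(F)/[CH:5]=[CH:2]/[CH:1]=[CH2:6].N#C[C:8]#[CH:3]>>N#C[C:8]1=[CH:3][C@@H:5](C(F)(F)F)[CH:2]=[CH:1][CH2:6]1`

`C[Si](C)(C)/[CH:5]=[CH:2]/[CH:1]=[CH2:6].N#C[C:8]#[CH:3]>>C[Si](C)(C)[C@H:5]1[CH:2]=[CH:1][CH2:6][C:8](C#N)=[CH:3]1`

Read from left to right, both reactions drawn here are of one class: each is a Diels-Alder reaction with an alkyne as the dienophile.

The two structures differ in one group: a trifluoromethyl group in the trifluoromethyl member, a trimethylsilyl group in the trimethylsilyl member. In each member the diene is a chain of four carbons, C6, C1, C2 and C5, with the double bonds C6-C1 and C2-C5 joined by the single bond C1-C2. C6 is a methylene end. The partner is the same alkyne in both members: C8-C3 is its triple bond, C3 carries a hydrogen and C8 carries a cyano group. Two new bonds form, C6-C8 and C5-C3, and the drawing breaks none. C6-C1 drops to a single bond, C2-C5 drops to a single bond, and C1-C2 rises to a double bond. C8-C3 is drawn as a double bond in the product. The changed group sits on C5, a reacting atom and one end of the new bond C5-C3. Each product is a ring of six carbons, in the order C5, C2, C1, C6, C8, C3, with the double bonds C1-C2 and C8-C3. The cyano group stays on C8, and C5 is a stereocentre bearing the changed group.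

Gaps of 1.0 kcal/mol or less are left uncalled; both members' barriers are counted from the separated molecules; the barriers are given in electronic energy, in the gas phase; one set of geometries, from B3LYP-D3(BJ)/def2-SVP, serves both levels.

At B3LYP-D3(BJ)/def2-SVP, the trifluoromethyl member has a barrier of 13.9 kcal/mol and the trimethylsilyl member one of 13.6 kcal/mol, a gap of 0.3 kcal/mol: too close to call.

The trifluoromethyl member's barrier stands at 17.3 kcal/mol and the trimethylsilyl member's at 16.0 kcal/mol at B3LYP-D3(BJ)/def2-TZVP; the gap is 1.3 kcal/mol, and the lower barrier is the trimethylsilyl member's.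

Going from B3LYP-D3(BJ)/def2-SVP to B3LYP-D3(BJ)/def2-TZVP, the barrier of the trifluoromethyl member moves by +3.4 kcal/mol, that of the trimethylsilyl member by +2.4 kcal/mol; the trimethylsilyl member's barrier less the trifluoromethyl member's makes a gap of -0.3 kcal/mol before the change and of -1.3 kcal/mol after, a move of 1.0 kcal/mol.

With 215 pairs of 239 reactions of this class counted, the median size of a barrier's move is 2.5 kcal/mol, that of a gap's move 0.2 kcal/mol; 0.5 kcal/mol or less is the move of eight gaps in ten; where the gap is called at B3LYP-D3(BJ)/def2-SVP, in 138 pairs, the order holds at B3LYP-D3(BJ)/def2-TZVP in 124, turns in none and is too close to call in 14; the class's count takes in this pair too.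

Turning to a further pair of the class, the gap at B3LYP-D3(BJ)/def2-SVP stands for the gap at B3LYP-D3(BJ)/def2-TZVP, give or take 0.5 kcal/mol in eight cases of ten; against a gap's 0.2 kcal/mol, a barrier's own median move is 2.5 kcal/mol: twice as much or more; what is counted is what the change of level does to a pair's gap, not the error of either level.

This pair's gap moves by 1.0 kcal/mol, beyond the allowance of 0.5 kcal/mol; too close to call at B3LYP-D3(BJ)/def2-SVP, the pair's order is called at B3LYP-D3(BJ)/def2-TZVP: the trimethylsilyl member has the lower barrier.

How often such an estimate holds was counted on some computed cases of the class; for further cases it may hold less often.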